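A: Begin with what the forecaster could see. It had the two drawn structures, `CN1[C:5](=[O:1])N[CH2:9][C:7]1(O)[OH:8]` and `CN(C(=O)O)C1(O)CN1`, the list of bonds that change, and the level and medium that were wanted. It saw no energy, no length and no bond order.

B: Then read me the structures, so that I have the labels.

A: The reactant is a five-membered ring. C5 carries the doubly bonded oxygen O1 and sits between the two ring nitrogens. C9 is the methylene carbon, and C7 bears two hydroxyl groups, among them O8 with its hydrogen H8. With labels the step is `CN1[C:5](=[O:1])N[CH2:9][C:7]1(O)[OH:8]>>CN([C:5]1([OH:1])N[CH2:9]1)[C:7](O)=[O:8]`.

B: What must happen?

A: C7-C9 breaks and C9-C5 forms, so the product holds a three-membered ring of C5, C9 and the unmethylated nitrogen. O8-H8 breaks and O1-H8 forms, so the hydrogen ends on the former carbonyl oxygen. C7-O8 rises to a double bond. C5-O1 drops to a single bond. C7 remains attached to the methylated nitrogen, outside any ring.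

B: And the reacting atoms at the saddle point?

A: They form a ring of six atoms.

B: How did the forecaster go from there to a barrier?

A: The forecaster reasoned that nothing in the step would help it. It mistook C9 for a plain methylene carbon that could not stabilise any charge that develops on it during migration, when in fact C9 bears a nitrogen whose lone pair can stabilise a positive charge. The forecaster judged that C5 should accept a new bond poorly, since both nitrogens were thought to donate into it. It reasoned that the two hydroxyl groups on C7 would help only weakly. The barrier was expected to be very high.

B: And the look of the transition state?

A: The forecaster expected a late one. It pictured the C7-C9 bond as almost gone there, and it expected the hydrogen to have left O8 by a clear stretch toward O1.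

B: Good. Now the geometry, beginning with the carbon-carbon bond that goes.

A: In the optimised reactant we have C7-C9 measuring 1.54 Å at the reactant end of the path, and the saddle point shows C7-C9 measuring 2.45 Å at the transition state. On that distance, the forecast of 2.15 Å for C7-C9 was 0.30 Å too short.

B: What about the bond from O8 to the hydrogen?

A: The starting value is O8-H8 measuring 0.97 Å at the reactant end of the path, and at the top of the path the calculation finds O8-H8 measuring 1.02 Å at the transition state. The forecast of 1.25 Å for O8-H8 was 0.23 Å too long.

B: Where are the two new bonds at that point?

A: The same structure has C9-C5 measuring 1.87 Å and O1-H8 measuring 1.63 Å.

B: Lengths of different kinds of bond are awkward to set side by side. Are there bond orders?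

A: Yes, with one convention: charges are IAO charges and bond orders are Wiberg bond orders in the IAO basis, at B3LYP-D3(BJ)/def2-SVP. By that count C7-C9 has made 78% of its change in bond order at the transition state, and C9-C5 has made 45% of its change in bond order.

B: And the two bonds to H8?

A: Here O8-H8 has made 22% of its change in bond order, while O1-H8 has made 19% of its change in bond order.

B: Does anything show on the migrating carbon itself?

A: Its charge does: the analysis has C9 with a charge of -0.16 e at the reactant end of the path and C9 with a charge of -0.36 e at the transition state.

B: How does the whole path run?

A: In the calculation the path has a single stage, and along the path O8-H8 lags behind C7-C9. For the hydrogen, along the path O8-H8 and O1-H8 change together.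

B: Then where on the way does the saddle point stand, all four bonds counted?

A: The figure is this: on average the four forming and breaking bonds stand at 41% of their change in bond order at the transition state. Regarding its position, the blind forecast that the transition state would be late does not hold: this is a central transition state.

B: That leaves the height. State the convention.

A: For the energies, the level is ωB97M-V/def2-TZVP//B3LYP-D3(BJ)/def2-SVP in the gas phase and the energies are given in electronic energy, unless something else is named; a barrier is counted from the minimum at the reactant end of the path. The two ends of the path are separated by a 31.4 kcal/mol reaction energy in electronic energy between the minima at the two ends of the path at ωB97M-V/def2-TZVP//B3LYP-D3(BJ)/def2-SVP in the gas phase.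

B: And the climb, with the other functionals for comparison?

A: Two of them give a barrier of 94.0 kcal/mol in electronic energy above the minimum at the reactant end of the path at B3LYP-D3(BJ)/def2-SVP in the gas phase and a barrier of 95.5 kcal/mol in electronic energy above the minimum at the reactant end of the path at M06-2X/def2-TZVP//B3LYP-D3(BJ)/def2-SVP in the gas phase. The third gives a barrier of 96.5 kcal/mol in electronic energy above the minimum at the reactant end of the path at ωB97M-V/def2-TZVP//B3LYP-D3(BJ)/def2-SVP in the gas phase.

B: Against the forecaster's figure?

A: The blind forecast of 68.0 kcal/mol for the barrier in electronic energy above the minimum at the reactant end of the path at ωB97M-V/def2-TZVP//B3LYP-D3(BJ)/def2-SVP in the gas phase was 28.5 kcal/mol too low.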